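`C[C@:5]1(c2ccc(C#N)cc2)[CH:2]=[CH:3][CH2:6]1`

How far along its path from reactant to product does the saddle point of this step lie, and where does that place it among the steps of its class?

C5 carries two groups besides its two ring bonds: a methyl group and an aryl ring with a cyano group at the para position. C2 and C3 each bear one hydrogen and C6 bears two, so C5 is the one reacting atom with carbon substituents of its own. As drawn, the reaction is `C[C@:5]1(c2ccc(C#N)cc2)[CH:2]=[CH:3][CH2:6]1>>C/[C:5](c1ccc(C#N)cc1)=[CH:2]/[CH:3]=[CH2:6]`. The step drawn here, read from left to right, is an electrocyclic ring opening of a cyclobutene.

The reactant is a carbocycle of four atoms. Going round it, C5 is joined to C2, C2 to C3 by the one double bond of the ring, C3 to C6, and C6 back to C5. C5 has four different neighbours and is drawn as a stereocentre. The product is an open chain with two carbon-carbon double bonds: the methylene end C6, then C3, then C2, then C5, with the methyl group and the aryl ring still on C5.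

Reading the two drawings side by side gives the changes. C5-C6 breaks, and it is the one connection lost; no new connection forms. C5-C2 rises to a double bond. C3-C6 rises to a double bond. C2-C3 drops to a single bond. The chain of atoms from C5 through C2 and C3 to C6 stays connected in that order, and the ring is gone.

At the substituted end, C5 goes from a carbon with four single bonds to a carbon with three neighbours, one of them doubly bonded, and the stereocentre is gone. The new double bond C5-C2 is drawn with a defined geometry. The aryl ring and the methyl group now stand on a double-bond carbon, and the cyano group appears unchanged on both sides. At the other end, C6 goes from a ring methylene to a terminal methylene.

The question left is where the saddle point stands on the way between these two structures.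

A bond's progress is the share made of its change in Wiberg bond order from end to end of the path; the energies, electronic, in the gas phase, at B3LYP-D3(BJ)/def2-SVP, count from the minimum at the reactant end of the path. The barrier comes to 32.0 kcal/mol, the reaction energy to -11.5 kcal/mol. At the saddle point C5-C6 measures 2.19 Å (bond order 0.54). The 210 steps of its class, computed alike, have a median of 45% for how far the breaking bond has come at the saddle point, and eight of ten lie between 41% and 49%; here it is 47%: this step lies inside that span. Up to a reaction energy of -9.5 kcal/mol, their median, these steps make up the more downhill half, with saddle points at a median of 46%; the other half at 43%: 3 points apart, the more downhill half the further along, but step by step no tie bears it out (a correlation of +0.08 between reaction energy and progress): in this class the two halves do not part clearly; this step is of the more downhill half. Three classes, computed alike and ordered by their median reaction energies, each with that median and, behind it, the median of how far the bonds have come at its saddle points: 258 steps of the kind a 1,3-dipolar cycloaddition of an azomethine ylide to an alkene: -43.0 kcal/mol, 27%; 142 steps of the kind a loss of carbon dioxide from a beta-lactone ([2+2] cycloreversion to an alkene): -14.7 kcal/mol, 59%; this step's own class, 210 steps: -9.5 kcal/mol, 45%. On a next step of this step's class allow for 4 points to either side of the class's median: eight of ten or more of its steps lie within that.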